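A: Look at the step: `C[N-:7]/[NH+:3]=[C:1](/N)[CH2:4][CH3:2]>>C[N:7]([NH:3][C:1](N)=[CH2:4])[CH3:2]`. At first sight the forecaster thought of a methyl group in transit. It pictured C2 leaving C4 for N7.

B: What does the drawing itself commit us to?

A: C2-N7 forms and C2-C4 breaks, while C1-C4 rises to a double bond and C1-N3 drops to a single bond. In the reactant N7 bears a negative formal charge and N3 a positive one. The product has neither.

B: What height did the forecaster reckon with?

A: The forecaster reasoned that a methyl group would have no lone pair or pi system to bridge with. It thought the group would have to pass through a nearly planar carbon held loosely between its two partners. The forecaster expected such a shift to be costly. It also reasoned that the cyclic arrangement would force an approach to N7 at a poor angle, and that this would add to the cost.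

B: Did anything pull the other way?

A: The forecaster argued that quenching the separated charges would temper the barrier. It still expected a high barrier, well above those of ordinary polar rearrangements.

B: And the look of the saddle point?

A: The forecaster reasoned that a strong driving force should pull the transition state toward the reactant side. It judged that methyl transfers would stay fairly symmetric with both partial bonds long and weak at once. The forecaster concluded that the transition state would be central. It expected both partial bonds to be well stretched. It also expected the breaking bond to be slightly longer than the forming one, since nitrogen-carbon bonds should be shorter than carbon-carbon bonds.

B: How high is the climb, then?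

A: For the energies, the level is ωB97M-V/def2-TZVP//B3LYP-D3(BJ)/def2-SVP in the gas phase and the energies are given in electronic energy, unless something else is named; a barrier is counted from the minimum at the reactant end of the path. The calculation gives a barrier in electronic energy above the minimum at the reactant end of the path at ωB97M-V/def2-TZVP//B3LYP-D3(BJ)/def2-SVP in the gas phase that comes to 59.8 kcal/mol. The blind forecast of 38.0 kcal/mol for the barrier in electronic energy above the minimum at the reactant end of the path at ωB97M-V/def2-TZVP//B3LYP-D3(BJ)/def2-SVP in the gas phase lies 21.8 kcal/mol under the calculated value.

B: And the two ends of the path?

A: The step comes with a -16.4 kcal/mol reaction energy in electronic energy between the minima at the two ends of the path at ωB97M-V/def2-TZVP//B3LYP-D3(BJ)/def2-SVP in the gas phase.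

B: Now the lengths, starting with the bond that breaks.

A: The path opens with C2-C4 at 1.54 Å at the reactant end of the path and reaches C2-C4 at 2.20 Å at the transition state. The forecast of 2.15 Å for C2-C4 is 0.05 Å shorter than the calculated value and counts as a hit.

B: The bond that forms?

A: The path ends with C2-N7 at 1.45 Å at the product end of the path and has passed through C2-N7 at 2.19 Å at the transition state. The forecast of 2.08 Å for C2-N7 is 0.11 Å shorter than the calculated value and counts as a hit. For what comes next, charges are IAO charges and bond orders are Wiberg bond orders in the IAO basis, at B3LYP-D3(BJ)/def2-SVP.

B: What do C4 and N7 carry?

A: The optimised structures have -0.25 e on C4 at the reactant end of the path and then -0.35 e on C4 at the transition state. For the nitrogen the pair is -0.36 e on N7 at the reactant end of the path and then -0.32 e on N7 at the transition state.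

B: What motion belongs to the saddle point?

A: It has a single imaginary frequency of 596i cm-1. C2-N7 makes up 36% of the stretching of the two forming and breaking bonds in the imaginary mode, and C2-C4 makes up 64% of the stretching of the two forming and breaking bonds in the imaginary mode.

B: How far have the bonds come there?

A: The structure shows a C2-N7 bond order of 0.45 at the transition state and a C2-C4 bond order of 0.47. Beside them stand an N7-N3 bond order of 1.15 and a C1-C4 bond order of 1.39. C2-N7 stands at 44% of its change in bond order, and C2-C4 stands at 54% of its change in bond order. Along the path the bonds change in one stage. The two forming and breaking bonds have made 49% of their change in bond order on average at the transition state. The blind forecast that the transition state would be central holds: this is a central transition state.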